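`CC(C)[C:5]#[N+:7][O-:9].CO[C:8]#[CH:3]>>CO[c:8]1[o:9][n:7][c:5](C(C)C)[cH:3]1`

`CC(C)[C:5]#[N+:7][O-:9].CS[C:8]#[CH:3]>>CS[c:8]1[o:9][n:7][c:5](C(C)C)[cH:3]1`

Read from left to right, both reactions drawn here are of one class: each is a 1,3-dipolar cycloaddition of a nitrile oxide to an alkyne.

Both the methoxy member and the methylthio member start from the same nitrile oxide. Its isopropyl group sits on C5, C5 is triple-bonded to N7, and N7 is joined to O9. As drawn, N7 has a formal plus charge and O9 a formal minus charge. The partner in each reaction is a terminal alkyne with a triple bond between C3 and C8, and C3 is the end carbon, carrying a hydrogen. The same two bonds form in both members: C5-C3 forms, and O9-C8 forms. As drawn, no bond breaks. C5-N7 drops to a double bond, and C3-C8 drops to a double bond. C5, N7, O9, C8 and C3 then make up a five-membered ring, and the formal charges are gone. The one change is the group on C8, an atom that gains a bond. In the methoxy member it is a methoxy group, attached through its oxygen; in the methylthio member it is a methylthio group, attached through its sulfur. The products are isoxazoles, each with the isopropyl group on C5, the hydrogen on C3, and the member's own group on C8.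

Two barriers that lie 1.0 kcal/mol or less apart count as too close to call; both levels use one set of geometries, optimised at B3LYP-D3(BJ)/def2-SVP; either member's barrier starts from the separated molecules; all barriers here are electronic energies in the gas phase. At B3LYP-D3(BJ)/def2-SVP the calculation gives 7.8 kcal/mol for the methoxy member and 7.9 kcal/mol for the methylthio member, a gap of 0.1 kcal/mol: too close to call. The methoxy member comes to a barrier of 13.2 kcal/mol at ωB97M-V/def2-TZVP, the methylthio member to one of 14.8 kcal/mol, a gap of 1.6 kcal/mol with the methoxy member as the lower. With the change of level the methoxy member's barrier moves by +5.4 kcal/mol and the methylthio member's by +6.9 kcal/mol; the methylthio member's barrier less the methoxy member's makes a gap of +0.1 kcal/mol before the change and of +1.6 kcal/mol after, a move of 1.5 kcal/mol. For the 342 pairs counted in this class, which 234 reactions make up, the sizes of the moves have these medians: 4.2 kcal/mol for a barrier, 0.3 kcal/mol for a gap; for eight of ten gaps the move is 0.9 kcal/mol or less; taken over the 180 pairs whose gap is called at B3LYP-D3(BJ)/def2-SVP: the same order at ωB97M-V/def2-TZVP in 155, the other order in none, too close to call in 25; this pair is among those counted. For a further pair of this class, take the gap at B3LYP-D3(BJ)/def2-SVP as the estimate of the gap at ωB97M-V/def2-TZVP, usually to within 0.9 kcal/mol; against a gap's 0.3 kcal/mol, a barrier's own median move is 4.2 kcal/mol: twice as much or more; what is counted is what the change of level does to a pair's gap, not the error of either level. The gap of this pair moves by 1.5 kcal/mol, which lies beyond the 0.9 kcal/mol that covers eight cases of ten; at B3LYP-D3(BJ)/def2-SVP the two are too close to call; at ωB97M-V/def2-TZVP the methoxy member has the lower barrier.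

How often such an estimate holds was counted on some computed cases of the class; for further cases it may hold less often.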